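A: Start with the drawn reactant, `Clc1ccc([C:5]2=[CH:8][CH:7]=[CH:6]C[CH2:4]2)cc1`. A six-membered ring carries the chlorophenyl group on C5. C5 is doubly bonded to C8, C7 is doubly bonded to C6, and C4 next to C5 is a methylene carbon that bears H4.

B: And the product?

A: `Clc1ccc([C:5]2=[CH:4]C[CH2:6][CH:7]=[CH:8]2)cc1`. H4-C4 breaks and H4-C6 forms. C4-C5 rises to a double bond, and so does C8-C7. C5-C8 drops to a single bond, as does C7-C6. The chlorine sits at the other end of the phenyl ring, away from every reacting atom.

B: What would one say about the two isomers from the structures alone?

A: The forecaster reasoned that both sides keep a conjugated diene with the aryl group on a doubly bonded carbon. It reasoned that the aryl group at the end of the diene should delocalise further than one at an inner position. The reactant was therefore expected to lie slightly below the product.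

B: And the height of the saddle point?

A: The forecaster pictured the hydrogen bridging C4 and C6 over a delocalised array of five carbons. It thought that the geometry of the ring should make this costly. The aryl group on C5 was expected to take up some density and ease the shift, and the chlorine was expected to do next to nothing.

B: Then fix the convention.

A: For everything that comes now, the level is ωB97M-V/def2-TZVP//B3LYP-D3(BJ)/def2-SVP in the gas phase and the energies are given in electronic energy, unless something else is named; a barrier is counted from the reactant at its lowest located minimum. The calculation finds a 45.3 kcal/mol barrier in electronic energy above the reactant at its lowest located minimum at ωB97M-V/def2-TZVP//B3LYP-D3(BJ)/def2-SVP in the gas phase.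

B: Against the blind estimate?

A: The blind forecast of 41.0 kcal/mol for the barrier in electronic energy above the reactant at its lowest located minimum at ωB97M-V/def2-TZVP//B3LYP-D3(BJ)/def2-SVP in the gas phase lies 4.3 kcal/mol under the calculated value.

B: Which other starting point is there for the count?

A: The end of the path itself, which gives a 45.2 kcal/mol barrier in electronic energy above the minimum at the reactant end of the path at ωB97M-V/def2-TZVP//B3LYP-D3(BJ)/def2-SVP in the gas phase.

B: Now change the kind of energy.

A: On the vibrational ground level, going from electronic energy to electronic energy with zero-point energy at B3LYP-D3(BJ)/def2-SVP in the gas phase lowers the barrier, counted from the reactant at its lowest located minimum, by 3.5 kcal/mol. One rung on, going from electronic energy to enthalpy at B3LYP-D3(BJ)/def2-SVP in the gas phase lowers the barrier, counted from the reactant at its lowest located minimum, by 3.8 kcal/mol. With the entropy term the optimised structures yield a 42.1 kcal/mol barrier in free energy (harmonic, 1 atm) above the reactant at its lowest located minimum at ωB97M-V/def2-TZVP//B3LYP-D3(BJ)/def2-SVP in the gas phase.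

B: What does the treatment after Grimme alter?

A: It places the entropy of each vibration between that of a harmonic oscillator and that of a free rotor, closer to the rotor the softer the vibration, while zero-point energy and enthalpy stay harmonic. Treated this way, the step has a 42.1 kcal/mol barrier in free energy (low modes after Grimme, 1 atm) above the reactant at its lowest located minimum at ωB97M-V/def2-TZVP//B3LYP-D3(BJ)/def2-SVP in the gas phase. In the other standard state it has a 42.1 kcal/mol barrier in free energy (low modes after Grimme, 1 M) above the reactant at its lowest located minimum at ωB97M-V/def2-TZVP//B3LYP-D3(BJ)/def2-SVP in the gas phase.

B: That leaves the balance between the two isomers.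

A: The blind forecast of 1.5 kcal/mol for the reaction energy in electronic energy between the separate, relaxed molecules of the two sides at ωB97M-V/def2-TZVP//B3LYP-D3(BJ)/def2-SVP in the gas phase lies 0.8 kcal/mol over the calculated value and counts as a hit.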